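`O=[C:2]=[C:1](Cl)Cl.O=[C:4]=[C:8](Cl)Cl`

Two chlorine atoms sit on C1 and two on C8, and next to each of these carbons stands a carbon bearing a doubly bonded oxygen, C2 beside C1 and C4 beside C8: `O=[C:2]=[C:1](Cl)Cl.O=[C:4]=[C:8](Cl)Cl>>O=[C:2]1[C:1](Cl)(Cl)[C:4](=O)[C:8]1(Cl)Cl`. As drawn, from left to right, this step is a [2+2] cycloaddition of two ketenes to a cyclobutane-1,3-dione. The two molecules on the left are one compound drawn twice, and the labels alone tell them apart. Each is a ketene whose terminal carbon bears both of its chlorine atoms. Its central carbon, C2 in one molecule and C4 in the other, holds two double bonds, one to oxygen and one to the chlorine-bearing carbon. Neither molecule has a hydrogen atom. The right side is a single molecule, a four-membered ring of carbon atoms running C2, C1, C4, C8 and back to C2. C1-C4 forms, and it joins a chlorine-bearing carbon to an oxygen-bearing carbon. C2-C8 forms, and it also joins an oxygen-bearing carbon to a chlorine-bearing carbon. C1-C2 drops to a single bond, and C8-C4 drops to a single bond. The two carbons bearing chlorine are not bonded to each other, nor are the two bearing oxygen. Each ring carbon bearing chlorine has two chlorine atoms and two ring neighbours, and each ring carbon bearing oxygen has its doubly bonded oxygen and two ring neighbours. Both levels are run on one set of geometries, from B3LYP-D3(BJ)/def2-SVP; by reaction energy is meant the difference between the separate, relaxed molecules of the two sides; all energies are electronic energies in the gas phase. At B3LYP/def2-SVP this step's reaction energy is -32.5 kcal/mol; at B3LYP-D3(BJ)/def2-SVP it is -40.0 kcal/mol, a shift of -7.5 kcal/mol. For this class (52 counted steps), the median shift is -7.3 kcal/mol, with eight of ten between -7.9 kcal/mol and -5.2 kcal/mol; this step, one of those counted, lies inside that span. With a further step of this class in hand, the estimate of the reaction energy at B3LYP-D3(BJ)/def2-SVP is the value at B3LYP/def2-SVP less 7.3 kcal/mol; the margin is 2.1 kcal/mol (how far the span above reaches from its median); that margin is on the change of level alone. Worked on this step, -32.5 kcal/mol less 7.3 kcal/mol makes -39.8 kcal/mol; the calculation at B3LYP-D3(BJ)/def2-SVP has -40.0 kcal/mol; the difference, 0.2 kcal/mol, is inside the margin.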